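`COC(=O)[C:6]1=[C:4](c2cccc(C#N)c2)[C@@H:2]2O[C@H:1]1[CH:3]=[CH:5]2`

The reacting alkene carbons of the reactant carry the two substituents of this case, a methyl ester group on C6 and a meta-cyanophenyl group on C4: `COC(=O)[C:6]1=[C:4](c2cccc(C#N)c2)[C@@H:2]2O[C@H:1]1[CH:3]=[CH:5]2>>COC(=O)[C:6]#[C:4]c1cccc(C#N)c1.o1[cH:2][cH:5][cH:3][cH:1]1`. As drawn, from left to right, this step is a retro-Diels-Alder loss of an alkyne from a 7-oxanorbornadiene to a furan. The reactant is a bicycle built on a six-membered carbon ring, C1, C6, C4, C2, C5 and C3 in ring order, spanned by one oxygen atom that bridges C1 and C2. Each of these two bridgeheads bears one hydrogen beside the oxygen. C1 is joined to C6 and to C3, and C2 is joined to C4 and to C5. The bicycle holds two carbon-carbon double bonds. C6-C4 is tetrasubstituted, whereas C5-C3 has one hydrogen on each of its carbons. Two bonds break, C2-C4 and C1-C6, and each of them runs from a bridgehead to a substituted carbon: C2 to the aryl-bearing C4, C1 to the ester-bearing C6. The oxygen keeps its bonds to C1 and C2. With those two bonds gone, the C6 and C4 unit departs as an open-chain alkyne: C6-C4 rises to a triple bond, and the ester group on C6 and the meta-cyanophenyl group on C4 are now its two end groups. The atoms left behind, C1, C3, C5, C2 and the oxygen, make up the five-membered furan ring, in which C2-C5 and C3-C1 rise to double bonds and C5-C3 drops to a single bond. Each of its four carbons bears one hydrogen. The bonds of the ester group, the cyano group and the benzene ring of the aryl substituent stay as drawn on both sides. Barriers from the reactant at its lowest located minimum, in electronic energy, in the gas phase, on geometries optimised at B3LYP-D3(BJ)/def2-SVP. Between B3LYP/def2-SVP and B3LYP-D3(BJ)/def2-SVP this step's barrier moves by +0.8 kcal/mol: from 34.5 kcal/mol to 35.3 kcal/mol. Of its class 153 steps are computed alike: for them that move has a median of -0.1 kcal/mol, and eight of ten lie between -0.5 kcal/mol and +0.7 kcal/mol: this step lies over the upper end of that span. The class's median move, -0.1 kcal/mol, is small: what counts on a next step of this class computed alike is the allowance: the barrier at B3LYP/def2-SVP with the median added came within 0.8 kcal/mol of the barrier at B3LYP-D3(BJ)/def2-SVP in eight of ten or more of these steps. Held against this step: the sum, 34.4 kcal/mol, lies 0.9 kcal/mol from the barrier at B3LYP-D3(BJ)/def2-SVP, 35.3 kcal/mol: outside the allowance.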